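The ring of atoms in which the bonds change can be traced in the reaction as drawn, `c1ccc(O/[CH:7]=[CH:8]/[CH:1]=[CH2:9])cc1.FC[CH:2]=[O:5]>>FC[C@H:2]1[C@H:7](Oc2ccccc2)[CH:8]=[CH:1][CH2:9][O:5]1`. At the saddle point the reacting atoms form a ring of six atoms: C7, C8, C1, C9, O5 and C2. The transition state is exo. As drawn, from left to right, this step is a hetero-Diels-Alder reaction of a diene with a heterodienophile.

What can be read off the drawing alone? C7 carries the phenoxy group and C2 carries the fluoromethyl group. C7-C2 and C9-O5 are new bonds. C2-O5 drops to a single bond, C7-C8 drops to a single bond, C1-C9 drops to a single bond, and C8-C1 rises to a double bond.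

Where do the structures behind any energy come from? The saddle point and the minima on both sides were optimised at B3LYP-D3(BJ)/def2-SVP, and each other level here is a single point on those geometries. So what has to be known? How high is the barrier at the geometry's own level, what does each other level give for this saddle point, and how far apart do those numbers stand?

For what comes next, unless something else is named, an energy here is an electronic energy at B3LYP-D3(BJ)/def2-SVP in the gas phase and a barrier is counted from the separated molecules. On that footing the calculation gives a 20.3 kcal/mol barrier in electronic energy above the separated molecules at B3LYP-D3(BJ)/def2-SVP in the gas phase. What do the same structures give elsewhere? They carry a 25.5 kcal/mol barrier in electronic energy above the separated molecules at B3LYP-D3(BJ)/def2-TZVP//B3LYP-D3(BJ)/def2-SVP in the gas phase. The next level gives a 26.8 kcal/mol barrier in electronic energy above the separated molecules at M06-2X/def2-TZVP//B3LYP-D3(BJ)/def2-SVP in the gas phase. Two levels then share a name and differ in basis set. One of them gives a 19.1 kcal/mol barrier in electronic energy above the separated molecules at PBE0-D3(BJ)/def2-SVP//B3LYP-D3(BJ)/def2-SVP in the gas phase. The other gives a 23.1 kcal/mol barrier in electronic energy above the separated molecules at PBE0-D3(BJ)/def2-TZVP//B3LYP-D3(BJ)/def2-SVP in the gas phase. The remaining level gives a 29.2 kcal/mol barrier in electronic energy above the separated molecules at ωB97X-D/def2-TZVP//B3LYP-D3(BJ)/def2-SVP in the gas phase.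

And what lies between the two sides of the reaction? The geometry's own level has a reaction energy of -26.2 kcal/mol in electronic energy between the separate, relaxed molecules of the two sides at B3LYP-D3(BJ)/def2-SVP in the gas phase. In the same order of levels, the calculation then has a reaction energy of -19.5 kcal/mol in electronic energy between the separate, relaxed molecules of the two sides at B3LYP-D3(BJ)/def2-TZVP//B3LYP-D3(BJ)/def2-SVP in the gas phase. Next stands a reaction energy of -27.9 kcal/mol in electronic energy between the separate, relaxed molecules of the two sides at M06-2X/def2-TZVP//B3LYP-D3(BJ)/def2-SVP in the gas phase. The pair that shares a name has a reaction energy of -34.2 kcal/mol in electronic energy between the separate, relaxed molecules of the two sides at PBE0-D3(BJ)/def2-SVP//B3LYP-D3(BJ)/def2-SVP in the gas phase, and a reaction energy of -29.1 kcal/mol in electronic energy between the separate, relaxed molecules of the two sides at PBE0-D3(BJ)/def2-TZVP//B3LYP-D3(BJ)/def2-SVP in the gas phase. The remaining level has a reaction energy of -25.4 kcal/mol in electronic energy between the separate, relaxed molecules of the two sides at ωB97X-D/def2-TZVP//B3LYP-D3(BJ)/def2-SVP in the gas phase.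

How far does each barrier stand from the one at the geometry's own level? Taking the levels in the same order, in electronic energy in the gas phase, the change from B3LYP-D3(BJ)/def2-SVP to B3LYP-D3(BJ)/def2-TZVP//B3LYP-D3(BJ)/def2-SVP raises the barrier, counted from the separated molecules, by 5.2 kcal/mol. Next, in electronic energy in the gas phase, the change from B3LYP-D3(BJ)/def2-SVP to M06-2X/def2-TZVP//B3LYP-D3(BJ)/def2-SVP raises the barrier, counted from the separated molecules, by 6.5 kcal/mol. Then, in electronic energy in the gas phase, the change from B3LYP-D3(BJ)/def2-SVP to PBE0-D3(BJ)/def2-SVP//B3LYP-D3(BJ)/def2-SVP lowers the barrier, counted from the separated molecules, by 1.2 kcal/mol. For the partner level, in electronic energy in the gas phase, the change from B3LYP-D3(BJ)/def2-SVP to PBE0-D3(BJ)/def2-TZVP//B3LYP-D3(BJ)/def2-SVP raises the barrier, counted from the separated molecules, by 2.8 kcal/mol. For the remaining level, in electronic energy in the gas phase, the change from B3LYP-D3(BJ)/def2-SVP to ωB97X-D/def2-TZVP//B3LYP-D3(BJ)/def2-SVP raises the barrier, counted from the separated molecules, by 8.9 kcal/mol.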